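`C[N+:2]([B-:9](F)(F)[CH2:8][C:5](c1cc(F)cc(F)c1)=[CH2:6])=[CH2:3]`

C6-C3 and C8-B9 are the two bonds at issue in `C[N+:2]([B-:9](F)(F)[CH2:8][C:5](c1cc(F)cc(F)c1)=[CH2:6])=[CH2:3]>>C[N:2]([B:9](F)F)[CH2:3][CH2:6][C:5](c1cc(F)cc(F)c1)=[CH2:8]`. The step drawn here, read from left to right, is a transfer of the allyl group from boron to the imine carbon within the adduct of an allylborane with an imine, over a ring of six, giving an aminoborane. The reactant `[CH2:6]=[C:5]([CH2:8][B-:9](F)(F)[N+:2](=[CH2:3])C)c1cc(F)cc(F)c1` carries a positive formal charge on N2 and a negative one on B9, and these two atoms are bonded to each other. N2 bears a methyl group and is joined by a double bond to C3, a methylene carbon with no other substituent. B9 bears two fluorine atoms and C8, a methylene carbon of the allyl group. C8 is bonded to C5, and C5 carries two further groups: the terminal methylene carbon C6, joined to it by a double bond, and a phenyl ring with fluorine atoms at both meta positions. In the step, C6-C3 forms and C8-B9 breaks. N2-C3 drops to a single bond, C6-C5 drops to a single bond, and C5-C8 rises to a double bond. In the calculation, the reacting atoms at the saddle point form a ring of six atoms, a chair. New in the product `[CH2:8]=[C:5]([CH2:6][CH2:3][N:2](C)[B:9](F)F)c1cc(F)cc(F)c1` is a chain of two methylene carbons, C3 and C6, linking N2 to C5. C5 now bears the terminal methylene carbon C8 through a double bond, B9 bears N2 and two fluorine atoms, and neither N2 nor B9 has a formal charge. Barriers from the reactant at its lowest located minimum, in electronic energy, in the gas phase, on geometries optimised at B3LYP-D3(BJ)/def2-SVP. This step's barrier reads 8.6 kcal/mol at M06-2X/def2-TZVP and 9.5 kcal/mol at ωB97M-V/def2-TZVP, a move by +0.9 kcal/mol. The median move among 192 steps of its class computed alike is +0.9 kcal/mol; eight of ten moves range from +0.5 kcal/mol to +1.2 kcal/mol: this step lies inside that span. Take what M06-2X/def2-TZVP gives for the barrier of a next step computed alike, add the class's median, and the result estimates the ωB97M-V/def2-TZVP barrier within an allowance of 0.4 kcal/mol: eight of ten or more of the counted steps lay inside. The bare distance between this step's two barriers is 0.9 kcal/mol; after the median is added the sum, 9.5 kcal/mol, stands 0.0 kcal/mol away, within the allowance. This step is itself among the 192 steps counted.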